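The forecaster's first thought on seeing these structures was that both molecules should be poor in electrons. The step under discussion is drawn as `FC(F)(F)/[CH:8]=[CH:2]/[CH:5]=[CH2:1].O=C[C:3](Cl)=[CH2:4]>>O=C[C@:3]1(Cl)[CH2:1][CH:5]=[CH:2][C@@H:8](C(F)(F)F)[CH2:4]1`. As drawn, from left to right, this step is a Diels-Alder reaction. Partner A is `[CH2:1]=[CH:5]/[CH:2]=[CH:8]/C(F)(F)F`, which bears C1, C2, C5 and C8, and partner B is `[CH2:4]=[C:3](Cl)C=O`, which bears C3 and C4. Read from the drawing, C1 is the bare methylene end of partner A and C8 is the carbon that bears the trifluoromethyl group. On partner B, C3 bears the chlorine and the formyl group, while C4 is a bare methylene end. C1-C3 and C8-C4 form, so a ring of six atoms closes. C1-C5, C2-C8 and C3-C4 each drop to a single bond, and C5-C2 rises to a double bond.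

The forecaster reasoned that the formyl group and the chlorine would make partner B a good acceptor. It reasoned that the trifluoromethyl group would drain electron density from partner A, and that the donor-acceptor match would be weakened. The forecaster judged that the drawn orientation would be the one that the polarities of the partners would not favour. The forecaster concluded that these points would raise the barrier. The forecaster expected C1-C3 to lag and stay long because C3 would become a quaternary centre. C4 should be the more reactive terminus, and its bond to C8 should be the more advanced. The forecaster judged that the transition state would lie in the central region between reactants and product.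

The geometry of the saddle point comes up for discussion next. The optimised structure has a single imaginary frequency of 448i cm-1, and in it the reacting atoms form a ring of six atoms. It is exo, with the formyl group as the reference, and s-cis at the carbonyl group on C3. Along the path the bonds change in one stage.

At the chlorine-bearing carbon, the saddle point has C1-C3 measuring 2.56 Å at the transition state. The forecast of 2.42 Å for C1-C3 turned out 0.14 Å too short, which counts as a hit. At the methylene carbon of partner B, the structure has C8-C4 measuring 2.06 Å. The forecast of 2.18 Å for C8-C4 turned out 0.12 Å too long, which counts as a hit. For comparison, the path closes with C1-C3 measuring 1.53 Å at the product end of the path and C8-C4 measuring 1.54 Å.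

How far have the bonds come? The bond orders are of Wiberg's kind, in the IAO basis, at B3LYP-D3(BJ)/def2-SVP. In these terms the saddle point has a C1-C3 bond order of 0.22 at the transition state and a C8-C4 bond order of 0.47. Along partner A the same structure has a C1-C5 bond order of 1.57 and a C2-C8 bond order of 1.40, with a C5-C2 bond order of 1.36 between them. Partner B has a C3-C4 bond order of 1.41. C1-C3 has covered 22% of the way to its product bond order, and C8-C4 has covered 46% of the way to its product bond order. Of the stretching of the two forming bonds in the imaginary mode, C8-C4 makes up 72%. The two forming bonds come with a synchronicity of 0.64 at the transition state. On average the two forming bonds stand at 34% of their change in bond order at the transition state. The blind forecast that the transition state would be central does not hold: the saddle point is early.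

The energetics remain. Energies are given in electronic energy at ωB97M-V/def2-TZVP//B3LYP-D3(BJ)/def2-SVP in the gas phase and a barrier is counted from the separated molecules, unless something else is named. Among the frontier orbitals, partner A has the HOMO of partner A at -7.2 eV at B3LYP-D3(BJ)/def2-SVP and the LUMO of partner A at -1.8 eV at B3LYP-D3(BJ)/def2-SVP. Partner B has the HOMO of partner B at -7.6 eV at B3LYP-D3(BJ)/def2-SVP and the LUMO of partner B at -2.4 eV at B3LYP-D3(BJ)/def2-SVP. The gap from the HOMO of partner A to the LUMO of partner B at B3LYP-D3(BJ)/def2-SVP, 4.8 eV, is smaller than the gap from the HOMO of partner B to the LUMO of partner A at B3LYP-D3(BJ)/def2-SVP, 5.9 eV. At the saddle point, the electronic distortion energy of partner A at B3LYP-D3(BJ)/def2-SVP in the gas phase, 19.4 kcal/mol, is larger than that of partner B, 10.1 kcal/mol. The distorted pair also has an electronic interaction energy of -20.0 kcal/mol between the two distorted partners at the transition state at B3LYP-D3(BJ)/def2-SVP in the gas phase. Over the whole step the calculation has a reaction energy of -49.8 kcal/mol in electronic energy between the separate, relaxed molecules of the two sides at ωB97M-V/def2-TZVP//B3LYP-D3(BJ)/def2-SVP in the gas phase. The climb comes out as a barrier that comes to 9.6 kcal/mol in electronic energy above the separated molecules at B3LYP-D3(BJ)/def2-SVP in the gas phase. The calculation then arrives at a barrier that comes to 17.2 kcal/mol in electronic energy above the separated molecules at ωB97M-V/def2-TZVP//B3LYP-D3(BJ)/def2-SVP in the gas phase. The blind forecast of 22.0 kcal/mol for the barrier in electronic energy above the separated molecules at ωB97M-V/def2-TZVP//B3LYP-D3(BJ)/def2-SVP in the gas phase turned out 4.8 kcal/mol too high.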